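Notes to self on `C1CCC([C@@H:7]([C:6]#[CH:2])[O:8][CH:4]=[CH2:1])C1>>C1CCC([CH:7]=[C:6]=[CH:2][CH2:1][CH:4]=[O:8])C1`. Start with what is drawn. C7 carries the cyclopentyl ring, the alkyne carbon C6 and the ether oxygen O8. C2 is the terminal alkyne carbon and bears only a hydrogen. On the other side of O8 sits a plain vinyl group, C4 and C1, with no further substituent. C1-C2 forms and O8-C7 breaks. C4-O8 rises to a double bond, C7-C6 rises to a double bond, C2-C6 drops to a double bond, and C1-C4 drops to a single bond. The reactant `C#C[C@@H](OC=C)C1CCCC1` becomes the allenyl aldehyde `O=CCC=C=CC1CCCC1`, and the reacting atoms form a ring of six atoms at the saddle point.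

Before any number, the forecast. The forecaster reasoned that no charges or radicals are created, so the cost should lie in loosening the carbon-oxygen bond and in bending the alkyne. It thought the cyclopentyl group would trim the barrier slightly as an alkyl donor at C7. It expected nothing on the vinyl side to help. For the reaction energy, the forecaster reasoned that trading an enol ether for a carbonyl should pay well, but that part of the gain would be given back on making a cumulated allene.

Convention for everything below: unless something else is named, an energy here is an electronic energy at ωB97M-V/def2-TZVP on geometries from B3LYP-D3(BJ)/def2-SVP in the gas phase, and a barrier is counted from the reactant at its lowest located minimum. For the climb the calculation gives a barrier of 31.7 kcal/mol in electronic energy above the reactant at its lowest located minimum at ωB97M-V/def2-TZVP//B3LYP-D3(BJ)/def2-SVP in the gas phase. The blind forecast of 29.0 kcal/mol for the barrier in electronic energy above the reactant at its lowest located minimum at ωB97M-V/def2-TZVP//B3LYP-D3(BJ)/def2-SVP in the gas phase lies 2.7 kcal/mol under the calculated value. On the energy between the two sides: the blind forecast of -14.0 kcal/mol for the reaction energy in electronic energy between the separate, relaxed molecules of the two sides at ωB97M-V/def2-TZVP//B3LYP-D3(BJ)/def2-SVP in the gas phase lies 5.5 kcal/mol over the calculated value.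

Now the kinds of energy. Zero-point energy is the vibrational energy that a molecule keeps even in its lowest vibrational state. With it included I get a barrier of 29.9 kcal/mol in electronic energy with zero-point energy above the reactant at its lowest located minimum at ωB97M-V/def2-TZVP//B3LYP-D3(BJ)/def2-SVP in the gas phase. Next comes a barrier of 29.8 kcal/mol in enthalpy above the reactant at its lowest located minimum at ωB97M-V/def2-TZVP//B3LYP-D3(BJ)/def2-SVP in the gas phase. The harmonic treatment yields a barrier of 29.9 kcal/mol in free energy (harmonic, 1 atm) above the reactant at its lowest located minimum at ωB97M-V/def2-TZVP//B3LYP-D3(BJ)/def2-SVP in the gas phase. Treating the low modes differently leaves a barrier of 30.0 kcal/mol in free energy (low modes after Grimme, 1 atm) above the reactant at its lowest located minimum at ωB97M-V/def2-TZVP//B3LYP-D3(BJ)/def2-SVP in the gas phase. Changing the standard state, the calculation has a barrier of 29.9 kcal/mol in free energy (harmonic, 1 M) above the reactant at its lowest located minimum at ωB97M-V/def2-TZVP//B3LYP-D3(BJ)/def2-SVP in the gas phase.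

Then the levels, same geometries throughout: the barrier in electronic energy above the reactant at its lowest located minimum in the gas phase, always with the saddle point and the minima on both sides as optimised at B3LYP-D3(BJ)/def2-SVP, comes to 27.2 kcal/mol at B3LYP-D3(BJ)/def2-SVP, 25.8 kcal/mol at B3LYP-D3(BJ)/def2-TZVP, 31.9 kcal/mol at M06-2X/6-31G(d), 31.6 kcal/mol at ωB97X-D/def2-TZVP and 31.7 kcal/mol at ωB97M-V/def2-TZVP. As shifts: set against B3LYP-D3(BJ)/def2-SVP, B3LYP-D3(BJ)/def2-TZVP//B3LYP-D3(BJ)/def2-SVP lowers the barrier, counted from the reactant at its lowest located minimum, by 1.4 kcal/mol, both in electronic energy in the gas phase. Set against B3LYP-D3(BJ)/def2-SVP, M06-2X/6-31G(d)//B3LYP-D3(BJ)/def2-SVP raises the barrier, counted from the reactant at its lowest located minimum, by 4.7 kcal/mol, both in electronic energy in the gas phase. Set against B3LYP-D3(BJ)/def2-SVP, ωB97X-D/def2-TZVP//B3LYP-D3(BJ)/def2-SVP raises the barrier, counted from the reactant at its lowest located minimum, by 4.4 kcal/mol, both in electronic energy in the gas phase.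

Solvent models to finish. Going from the gas phase to a conductor-like polarizable continuum model of toluene at B3LYP-D3(BJ)/def2-SVP, in electronic energy, moves the barrier, counted from the reactant at its lowest located minimum, by 0.0 kcal/mol, which counts as about the same. Going from the gas phase to the SMD (solvation model based on density) continuum model of toluene at B3LYP-D3(BJ)/def2-SVP, in electronic energy, moves the barrier, counted from the reactant at its lowest located minimum, by 0.9 kcal/mol, which counts as about the same. Going from the gas phase to a conductor-like polarizable continuum model of acetonitrile at B3LYP-D3(BJ)/def2-SVP, in electronic energy, moves the barrier, counted from the reactant at its lowest located minimum, by 0.1 kcal/mol, which counts as about the same. Going from the gas phase to the SMD (solvation model based on density) continuum model of acetonitrile at B3LYP-D3(BJ)/def2-SVP, in electronic energy, moves the barrier, counted from the reactant at its lowest located minimum, by 0.6 kcal/mol, which counts as about the same.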